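The bonds to make are those that join the two molecules of `CO[C:5]1=[CH:7][CH:1]=[CH:9]CC1.N#C[C:6]#[C:3]C#N>>CO[C@:5]12CC[C@H:9]([CH:1]=[CH:7]1)[C:3](C#N)=[C:6]2C#N`: C5-C6 and C9-C3 are new. No bond is drawn as lost outright. C5-C7 and C1-C9 drop to a single bond, C7-C1 rises to a double bond, and C6-C3, drawn triple on the left, is drawn double on the right.

What kind of step is this? The step drawn here, read from left to right, is a Diels-Alder reaction with an alkyne as the dienophile.

Which atoms take part, and what do they carry? C5 bears the methoxy group, and C9 is a ring carbon joined to a methylene group. C3 and C6 each carry a cyano group. Read around, C5, C7, C1, C9, C3 and C6 make a ring of six atoms. In the product, C5 and C9 are bridgeheads, linked by three two-atom bridges: C7 and C1, C6 and C3, and the two methylene carbons.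

How high is the saddle point between these structures? The terms come first: here the level is ωB97M-V/def2-TZVP//B3LYP-D3(BJ)/def2-SVP in the gas phase, energies are told in electronic energy and a barrier is measured from the separated molecules, save where something else is named. The calculation finds a barrier of 10.6 kcal/mol above the separated molecules, in electronic energy at ωB97M-V/def2-TZVP//B3LYP-D3(BJ)/def2-SVP in the gas phase.

Does that figure stay put when the level changes and the structures do not? One set of structures, the saddle point and the minima on both sides as optimised at B3LYP-D3(BJ)/def2-SVP, gives a barrier in electronic energy above the separated molecules in the gas phase of 4.6 kcal/mol at B3LYP-D3(BJ)/def2-SVP, 3.2 kcal/mol at B3LYP-D3(BJ)/6-31G(d), 6.9 kcal/mol at B3LYP-D3(BJ)/def2-TZVP and 10.6 kcal/mol at ωB97M-V/def2-TZVP.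

How large is each move against the level that made the geometries? One comparison runs as follows in the calculation: going from B3LYP-D3(BJ)/def2-SVP to B3LYP-D3(BJ)/6-31G(d)//B3LYP-D3(BJ)/def2-SVP, in electronic energy in the gas phase, lowers the barrier, counted from the separated molecules, by 1.4 kcal/mol. The other starts from the same place: going from B3LYP-D3(BJ)/def2-SVP to B3LYP-D3(BJ)/def2-TZVP//B3LYP-D3(BJ)/def2-SVP, in electronic energy in the gas phase, raises the barrier, counted from the separated molecules, by 2.3 kcal/mol.

Where does the step lead, once the saddle point is passed?

The step has a -48.1 kcal/mol reaction energy between the minima at the two ends of the path, in electronic energy at ωB97M-V/def2-TZVP//B3LYP-D3(BJ)/def2-SVP in the gas phase.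

The path shows a -39.4 kcal/mol reaction energy between the minima at the two ends of the path, in electronic energy at B3LYP-D3(BJ)/def2-SVP in the gas phase.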